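Look at the reaction as drawn, `CC(=O)[CH:8]=[N+:1]=[N-:7].C[C:3](C1OCCO1)=[CH2:9]>>CC(=O)[C@@H:8]1[N:1]=[N:7][C@@:3](C)(C2OCCO2)[CH2:9]1`, and name the bonds. C8-C9 forms. N7-C3 forms. Nothing is drawn as breaking outright, but two double bonds give way: C8-N1 drops to a single bond, and C9-C3 drops to a single bond. Which atoms carry what? C8 holds one hydrogen and an acetyl group, C9 is the methylene end of the alkene, and C3 bears a methyl group and a ring of three carbons and two oxygens. N1 has a formal positive charge and N7 a formal negative one, and in the product both charges are gone. Follow the new bonds round and you see a ring close through C8, N1, N7, C3 and C9.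

As drawn, from left to right, this step is a 1,3-dipolar cycloaddition of a diazo compound to an alkene.

At the saddle point the reacting atoms form a ring of five atoms, and the non-reacting carbonyl group on C8 is s-trans. What is the barrier of this step? Is it one number? If there are several, from where is each counted, and what happens to it when the level changes?

Before any energy, fix the convention. Unless something else is named, barriers are counted from the separated molecules and given in electronic energy, in the gas phase, at ωB97M-V/def2-TZVP//B3LYP-D3(BJ)/def2-SVP. On that count the calculation gives a barrier of 17.2 kcal/mol at ωB97M-V/def2-TZVP//B3LYP-D3(BJ)/def2-SVP in the gas phase, in electronic energy, above the separated molecules.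

Now look at the zero. Can the count start somewhere else? The same saddle point also carries a barrier of 22.1 kcal/mol at ωB97M-V/def2-TZVP//B3LYP-D3(BJ)/def2-SVP in the gas phase, in electronic energy, above the complex of the two partners. How far apart do the two zeros lie on the geometries' own footing? Counted from the complex of the two partners the barrier in electronic energy at B3LYP-D3(BJ)/def2-SVP in the gas phase is 6.3 kcal/mol higher than counted from the separated molecules. One caution: in a basis of this size each partner borrows the other's basis functions once the two are close, which lowers the complex and the transition state by a few kcal/mol against the separated molecules (basis-set superposition).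

Up to now you have changed the zero and kept everything else. Now keep the structures and change only the way the energy is evaluated. What does each level give? On the geometries optimised at B3LYP-D3(BJ)/def2-SVP, the saddle point's and those of the minima on both sides, the barrier in electronic energy above the separated molecules in the gas phase comes to 13.7 kcal/mol at B3LYP-D3(BJ)/def2-SVP, 16.4 kcal/mol at M06-2X/6-311+G(d,p), 13.1 kcal/mol at PBE0-D3(BJ)/def2-SVP, 17.2 kcal/mol at ωB97X-D/6-311+G(d,p) and 17.2 kcal/mol at ωB97M-V/def2-TZVP.

Take those values one at a time against the level that made the geometries. Try one swap: in electronic energy in the gas phase, the change from B3LYP-D3(BJ)/def2-SVP to M06-2X/6-311+G(d,p)//B3LYP-D3(BJ)/def2-SVP raises the barrier, counted from the separated molecules, by 2.7 kcal/mol. Try a second: in electronic energy in the gas phase, the change from B3LYP-D3(BJ)/def2-SVP to PBE0-D3(BJ)/def2-SVP//B3LYP-D3(BJ)/def2-SVP moves the barrier, counted from the separated molecules, by 0.6 kcal/mol: the two values count as about the same. And a third: in electronic energy in the gas phase, the change from B3LYP-D3(BJ)/def2-SVP to ωB97X-D/6-311+G(d,p)//B3LYP-D3(BJ)/def2-SVP raises the barrier, counted from the separated molecules, by 3.5 kcal/mol.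

Where does the step lead? It ends in the product `CC(=O)[C@H]1C[C@](C)(C2OCCO2)N=N1`, with the new ring in place. You find a -24.4 kcal/mol reaction energy at B3LYP-D3(BJ)/def2-SVP in the gas phase, in electronic energy, between the minima at the two ends of the path. The calculation gives a -31.7 kcal/mol reaction energy at ωB97M-V/def2-TZVP//B3LYP-D3(BJ)/def2-SVP in the gas phase, in electronic energy, between the minima at the two ends of the path.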